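Before any number is trusted, what do the drawings say? The reactant `C[c:7]1[n:3][c:1](C)[n:2](C)[c:4]1O` is a five-membered ring. C7 bears a methyl group and is bonded to N3 and C4. C4 bears the hydroxyl group. N2 bears a methyl group and is bonded to C4 and C1. C1 bears a methyl group of its own and is bonded to N3 as well. The product `C[C:7]1(/[C:4](O)=[N:2]/C)[N:3]=[C:1]1C` holds a three-membered ring of C7, N3 and C1, and the former ring atoms C4 and N2 now hang from C7 as a side chain.

Which bonds must change for that? C1-C7 forms, and N2-C1 breaks. In the drawn product, C4-C7 is a single bond, N2-C4 a double bond and C1-N3 a double bond.

How high is the saddle point between these two minima, and how much of the answer hangs on the level that is asked? A convention has to be fixed before an energy can be read: unless something else is named, an energy here is an electronic energy at B3LYP-D3(BJ)/def2-SVP in the gas phase, and a barrier is counted from the minimum at the reactant end of the path. The geometry's own level yields a 95.7 kcal/mol barrier in electronic energy above the minimum at the reactant end of the path at B3LYP-D3(BJ)/def2-SVP in the gas phase. Where does the product minimum lie? The same calculation finds a 47.4 kcal/mol reaction energy in electronic energy between the minima at the two ends of the path at B3LYP-D3(BJ)/def2-SVP in the gas phase.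

What part of the barrier belongs to the dispersion term? The single point leaving it out has a 95.5 kcal/mol barrier in electronic energy above the minimum at the reactant end of the path at B3LYP/def2-SVP//B3LYP-D3(BJ)/def2-SVP in the gas phase, and at B3LYP-D3(BJ)/def2-SVP, in electronic energy, the D3(BJ) dispersion term moves the barrier, counted from the minimum at the reactant end of the path, by 0.2 kcal/mol, which counts as about the same.

What does the next level say on the same structures? Its single points return a 95.1 kcal/mol barrier in electronic energy above the minimum at the reactant end of the path at M06-2X/def2-TZVP//B3LYP-D3(BJ)/def2-SVP in the gas phase and a 43.5 kcal/mol reaction energy in electronic energy between the minima at the two ends of the path at M06-2X/def2-TZVP//B3LYP-D3(BJ)/def2-SVP in the gas phase. As for the shift, in electronic energy in the gas phase, the change from B3LYP-D3(BJ)/def2-SVP to M06-2X/def2-TZVP//B3LYP-D3(BJ)/def2-SVP moves the barrier, counted from the minimum at the reactant end of the path, by 0.7 kcal/mol, which counts as about the same.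

One level remains to be asked. There the step has a 93.8 kcal/mol barrier in electronic energy above the minimum at the reactant end of the path at ωB97M-V/def2-TZVP//B3LYP-D3(BJ)/def2-SVP in the gas phase and a 43.4 kcal/mol reaction energy in electronic energy between the minima at the two ends of the path at ωB97M-V/def2-TZVP//B3LYP-D3(BJ)/def2-SVP in the gas phase. Against the geometry's own level, in electronic energy in the gas phase, the change from B3LYP-D3(BJ)/def2-SVP to ωB97M-V/def2-TZVP//B3LYP-D3(BJ)/def2-SVP lowers the barrier, counted from the minimum at the reactant end of the path, by 1.9 kcal/mol.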